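`CC[C:3]#[N+:7][O-:9].C/[CH:6]=[CH:4]/Br`

Notes to self on this step. Bonds to make: C3-C6 and O9-C4, as drawn in `CC[C:3]#[N+:7][O-:9].C/[CH:6]=[CH:4]/Br>>CC[C:3]1=[N:7][O:9][C@H:4](Br)[C@H:6]1C`. Nothing in the drawing breaks. C6-C4 drops to a single bond. C3-N7 is drawn triple on the left and double on the right.

As drawn, from left to right, this step is a 1,3-dipolar cycloaddition of a nitrile oxide to an alkene.

Take the partners one at a time. In `CC[C:3]#[N+:7][O-:9]` the three atoms C3, N7 and O9 are bonded in a row, with the formal positive charge on N7, the formal negative charge on O9 and an ethyl group on C3. In `C/[CH:6]=[CH:4]/Br` the double bond joins C6 and C4; C6 carries a methyl group and C4 a bromine. So C3, the carbon end of the three-atom row, has to meet C6, and O9, the oxygen end, has to meet C4. The drawn product `CC[C:3]1=[N:7][O:9][C@H:4](Br)[C@H:6]1C` is a ring of five atoms. Its ring holds the double bond between C3 and N7, with the ethyl group still on C3, the bromine on C4 and the methyl group on C6. C4 and C6 are stereocentres there.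

Three things are open: the place of the transition state, its height, and the order in which C3-C6 and O9-C4 change.

Conventions next. What follows is electronic energy at B3LYP-D3(BJ)/def2-SVP in the gas phase, with each barrier counted from the complex of the two partners, wherever nothing else is named. The bond orders are of Wiberg's kind, in the IAO basis.

Looking at C3-C6 and O9-C4, the point at 2% of the stretch of the path in which the bonds change has an electronic energy at B3LYP-D3(BJ)/def2-SVP in the gas phase of 12.3 kcal/mol above the complex of the two partners, with 2.52 Å for C3-C6 (bond order 0.06), 2.62 Å for O9-C4 (0.05).

Where does the transition state lie? The transition state comes at 31% of the stretch of the path in which the bonds change.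

Is that early or late? Early or late is judged here by the bond orders: on average the two forming bonds have come 27% of their way at the transition state (early under 40%, late over 60%), which makes it early; the place on the way, in per cent of the stretch, is a second measure.

How high does it stand? The calculation gives a 19.0 kcal/mol barrier above the complex of the two partners, in electronic energy at B3LYP-D3(BJ)/def2-SVP in the gas phase. Beside it stands a 21.3 kcal/mol barrier above the complex of the two partners, in electronic energy at ωB97M-V/def2-TZVP//B3LYP-D3(BJ)/def2-SVP in the gas phase.

Do C3-C6 and O9-C4 change together or one after the other? Along the path C3-C6 changes before O9-C4. C3-C6 reaches half of its change at 41% of the stretch of the path in which the bonds change, and O9-C4 reaches half of its change at 58% of that stretch. Along the path the bonds change in one stage.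

Turning to C3-C6 and O9-C4 once more, the point at 74% of the stretch of the path in which the bonds change has an electronic energy at B3LYP-D3(BJ)/def2-SVP in the gas phase of 8.4 kcal/mol below the complex of the two partners, with 1.62 Å for C3-C6 (bond order 0.90), 1.90 Å for O9-C4 (0.68).

At 74% of that stretch the path is not yet at its end: the energy there lies 29.2 kcal/mol above the minimum at the product end of the path. For the whole step the calculation finds a -37.6 kcal/mol reaction energy between the minima at the two ends of the path, in electronic energy at B3LYP-D3(BJ)/def2-SVP in the gas phase. On the same geometries the more reliable ωB97M-V/def2-TZVP gives this step a reaction energy of -46.1 kcal/mol.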